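`[CH2:3]=[N+:8]=[N-:9].CCC[C:2]1=[CH:6]CCC1`

The ring in which the bonds change holds five atoms at the saddle point, C3, N8, N9, C6 and C2, and they belong to this step: `[CH2:3]=[N+:8]=[N-:9].CCC[C:2]1=[CH:6]CCC1>>CCC[C@@:2]12CCC[C@@H:6]1[N:9]=[N:8][CH2:3]2`. The step drawn here, read from left to right, is a 1,3-dipolar cycloaddition of a diazo compound to an alkene.

What does the drawing settle? C3 is the methylene end of `[CH2:3]=[N+:8]=[N-:9]`, and N9 is its terminal nitrogen. In `CCC[C:2]1=[CH:6]CCC1`, C2 carries the propyl chain on a five-membered ring, and C6 is the ring carbon with a hydrogen. C3-C2 is a new bond, and N9-C6 is a new bond. C3-N8 drops to a single bond, and C2-C6 drops to a single bond.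

The drawing leaves the height open. How high is the barrier at the level that found the structures? What does each other level give for those structures, and how far does each number lie from the geometry's own? The saddle point and the minima on both sides were optimised at B3LYP-D3(BJ)/def2-SVP, and every other level is a single point on those geometries.

Unless something else is named, barriers are counted from the separated molecules and given in electronic energy, in the gas phase, at B3LYP-D3(BJ)/def2-SVP. The geometry's own level assigns the step a barrier of 15.0 kcal/mol in electronic energy above the separated molecules at B3LYP-D3(BJ)/def2-SVP in the gas phase. A sceptic wants that height from another level, and the calculation supplies a barrier of 20.8 kcal/mol in electronic energy above the separated molecules at B3LYP/6-31G(d)//B3LYP-D3(BJ)/def2-SVP in the gas phase. With that basis set kept and another functional in its place, the step has a barrier of 16.3 kcal/mol in electronic energy above the separated molecules at M06-2X/6-31G(d)//B3LYP-D3(BJ)/def2-SVP in the gas phase. That second functional with another basis set carries a barrier of 20.3 kcal/mol in electronic energy above the separated molecules at M06-2X/def2-TZVP//B3LYP-D3(BJ)/def2-SVP in the gas phase. Two further levels remain to be heard. One brings a barrier of 16.5 kcal/mol in electronic energy above the separated molecules at PBE0-D3(BJ)/def2-TZVP//B3LYP-D3(BJ)/def2-SVP in the gas phase. The other brings a barrier of 20.8 kcal/mol in electronic energy above the separated molecules at ωB97X-D/def2-TZVP//B3LYP-D3(BJ)/def2-SVP in the gas phase.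

What of the energy of the whole step, taken in the same order of levels? The opening pair is a reaction energy that comes to -33.6 kcal/mol in electronic energy between the separate, relaxed molecules of the two sides at B3LYP-D3(BJ)/def2-SVP in the gas phase and a reaction energy that comes to -30.5 kcal/mol in electronic energy between the separate, relaxed molecules of the two sides at B3LYP/6-31G(d)//B3LYP-D3(BJ)/def2-SVP in the gas phase. The next pair is a reaction energy that comes to -43.1 kcal/mol in electronic energy between the separate, relaxed molecules of the two sides at M06-2X/6-31G(d)//B3LYP-D3(BJ)/def2-SVP in the gas phase and a reaction energy that comes to -35.8 kcal/mol in electronic energy between the separate, relaxed molecules of the two sides at M06-2X/def2-TZVP//B3LYP-D3(BJ)/def2-SVP in the gas phase. The closing pair is a reaction energy that comes to -39.2 kcal/mol in electronic energy between the separate, relaxed molecules of the two sides at PBE0-D3(BJ)/def2-TZVP//B3LYP-D3(BJ)/def2-SVP in the gas phase and a reaction energy that comes to -37.2 kcal/mol in electronic energy between the separate, relaxed molecules of the two sides at ωB97X-D/def2-TZVP//B3LYP-D3(BJ)/def2-SVP in the gas phase.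

How far, then, does each level stand from the geometry's own barrier? Taking the levels in the same order, from B3LYP-D3(BJ)/def2-SVP to B3LYP/6-31G(d)//B3LYP-D3(BJ)/def2-SVP the barrier, counted from the separated molecules, rises by 5.8 kcal/mol; both barriers are in electronic energy in the gas phase. Next, from B3LYP-D3(BJ)/def2-SVP to M06-2X/6-31G(d)//B3LYP-D3(BJ)/def2-SVP the barrier, counted from the separated molecules, rises by 1.3 kcal/mol; both barriers are in electronic energy in the gas phase. For the third level asked, from B3LYP-D3(BJ)/def2-SVP to M06-2X/def2-TZVP//B3LYP-D3(BJ)/def2-SVP the barrier, counted from the separated molecules, rises by 5.3 kcal/mol; both barriers are in electronic energy in the gas phase. The fourth question has this answer: from B3LYP-D3(BJ)/def2-SVP to PBE0-D3(BJ)/def2-TZVP//B3LYP-D3(BJ)/def2-SVP the barrier, counted from the separated molecules, rises by 1.5 kcal/mol; both barriers are in electronic energy in the gas phase. Finally, from B3LYP-D3(BJ)/def2-SVP to ωB97X-D/def2-TZVP//B3LYP-D3(BJ)/def2-SVP the barrier, counted from the separated molecules, rises by 5.8 kcal/mol; both barriers are in electronic energy in the gas phase.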